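Reaction as drawn: `CC(C)(C)O[C:2]1=[C:1](Cl)[CH2:3][S:4](=O)(=O)[CH2:8]1>>CC(C)(C)O[C:2]([C:1](Cl)=[CH2:3])=[CH2:8].O=[S:4]=O`. On the reactant, a tert-butoxy group hangs through its oxygen on C2 and a chlorine sits on C1, and C1-C2 is the ring double bond. Next door are two methylene carbons: C3 is attached to C1, C8 to C2. Each of them carries two hydrogens and no other substituent. Both are bonded to the sulfur S4, which also bears two doubly bonded oxygens, making a sulfone. The molecule has one ring, of five atoms: four carbons and one sulfur. Now the change. C3-S4 and C8-S4 break in the same step, and S4 leaves with its two oxygens as a free molecule of sulfur dioxide. That opens the ring. C3-C1 rises to a double bond, C2-C8 rises to a double bond, and C1-C2 drops to a single bond. C3 and C8 each end as a terminal methylene, and the organic product is an open-chain diene.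

We have computed 34 reactions of this reaction's class ourselves and counted them into a card (a summary in numbers, counted over reactions of one class); as drawn, each of them is a cheletropic loss of sulfur dioxide from a 3-sulfolene to a diene; they all start from a 3,4-disubstituted 3-sulfolene with a chloro, methoxy, methoxycarbonyl or trifluoromethyl group on a double-bond carbon of the ring; each holds 9 to 13 non-hydrogen atoms in all. From one of the card's reactions to the next the group on the other double-bond carbon changes. The level is ωB97M-V/def2-TZVP//B3LYP-D3(BJ)/def2-SVP in the gas phase, the energies are electronic, and a barrier counts from the minimum at the reactant end of the path. The card's barriers have a median of 33.9 kcal/mol; eight of ten lie between 30.8 kcal/mol and 35.3 kcal/mol. The card's test on itself: each member is left out in turn and given the median of the others; the mean absolute error is 1.7 kcal/mol, and 68% of the estimates lie within two kcal/mol. For this reaction, left out of the count, the card says 33.7 kcal/mol. Calculated, this reaction's barrier is 35.0 kcal/mol. The range of eight in ten of the card's barriers has this one inside it. Estimate and calculation lie 1.3 kcal/mol apart, the estimate too low; on the mean the card errs by 1.7 kcal/mol, so this miss is the smaller. The two breaking bonds go by length on the card: the shorter of each reaction with the shorter ones, the longer with the longer; at the saddle point, for the shorter breaking bond (C8-S4 here) the card's middle eight tenths run from 2.07 Å to 2.23 Å, the card's estimate is 2.20 Å, the calculated length 2.07 Å; for the longer breaking bond (C3-S4 here) the card's middle eight tenths run from 2.36 Å to 2.42 Å, the card's estimate is 2.40 Å, the calculated length 2.41 Å.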